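Let us begin with what is on the board: the azide `COc1ccc([N:1]=[N+:5]=[N-:8])cc1` and the alkyne `[CH:7]#[C:3]CO`. In the azide, N1 carries the methoxyphenyl ring, N5 stands in the middle of the chain, and N8 is the bare terminal nitrogen. In the alkyne, C3 carries the hydroxymethyl group and C7 carries a hydrogen atom. Each molecule offers two reacting ends, and we can pair those ends in two ways.

One way is drawn as `COc1ccc([N:1]=[N+:5]=[N-:8])cc1.OC[C:3]#[CH:7]>>COc1ccc(-[n:1]2[n:5][n:8][cH:7][c:3]2CO)cc1`. Here N1-C3 forms and N8-C7 forms, and the substituted carbon ends up bonded to the substituted nitrogen. This gives `COc1ccc(-n2nncc2CO)cc1`. The other way is drawn as `COc1ccc([N:1]=[N+:5]=[N-:8])cc1.OC[C:3]#[CH:7]>>COc1ccc(-[n:1]2[n:5][n:8][c:3](CO)[cH:7]2)cc1`. Here N1-C7 forms and N8-C3 forms, and the substituted carbon ends up bonded to the terminal nitrogen. This gives `COc1ccc(-n2cc(CO)nn2)cc1`. Two bonds form on each path, and each product holds a five-membered ring of three nitrogens and two carbons. The rings differ only in where the hydroxymethyl group sits.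

Before any calculation, what might the structures alone lead us to think? The forecaster reasoned that joining C3 to N1 would bring the hydroxymethyl group and the aryl ring into the same region of space, and that this would raise the barrier. The forecaster mistakenly thought that N8 would be the more nucleophilic end of the azide and that N1 would be the end that accepts electron density, when in fact the substituted N1 is the more nucleophilic end and the terminal N8 the more electrophilic one. It reasoned that the hydroxymethyl group would make C3 the more electrophilic carbon, and that C7 would be the carbon that donates. The forecaster judged that this electronic argument would point the same way as the spatial one. The forecaster expected that the substituted carbon at terminal nitrogen path would have the lower barrier.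

For everything that comes next, energies are given in electronic energy at ωB97M-V/def2-TZVP//B3LYP-D3(BJ)/def2-SVP in the gas phase and a barrier is counted from the separated molecules, unless something else is named. The blind forecast that the substituted carbon at terminal nitrogen path would have the lower barrier does not hold: the barrier in electronic energy above the separated molecules at ωB97M-V/def2-TZVP//B3LYP-D3(BJ)/def2-SVP in the gas phase on the substituted carbon at terminal nitrogen path, 18.3 kcal/mol, and that on the substituted carbon at substituted nitrogen path, 18.3 kcal/mol, are about the same. Written as a gap, the barrier in electronic energy above the separated molecules at ωB97M-V/def2-TZVP//B3LYP-D3(BJ)/def2-SVP in the gas phase of the substituted carbon at substituted nitrogen path and that of the substituted carbon at terminal nitrogen path lie 0.0 kcal/mol apart, which counts as about the same. The substituted carbon at substituted nitrogen path and the substituted carbon at terminal nitrogen path lie too close to name a winner.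

Now let us walk up to the two saddle points and look at them side by side. At each one, the reacting atoms form a ring of five atoms: N1, N5, N8 and the two alkyne carbons. The bond orders are of Wiberg's kind, in the IAO basis and the charges are IAO charges, at B3LYP-D3(BJ)/def2-SVP. How far have the new bonds come at these points? The mean share of their change in bond order that the two forming bonds have made at the transition state of the substituted carbon at terminal nitrogen path, 22%, and that at the transition state of the substituted carbon at substituted nitrogen path, 23%, are about the same. Where does that place the saddle points along the paths? The transition state is early in both paths.

Do the two new bonds keep pace with each other? The synchronicity at the transition state of the substituted carbon at substituted nitrogen path, 0.89, is smaller than that at the transition state of the substituted carbon at terminal nitrogen path, 0.99. Taking the substituted carbon at terminal nitrogen path by itself, at the transition state of the substituted carbon at terminal nitrogen path, N8-C3 and N1-C7 are about equally far along.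

Next come the charges, atom by atom. We start at the nitrogen that carries the ring: the charge on N1 at the transition state of the substituted carbon at terminal nitrogen path, -0.16 e, is more positive than that at the transition state of the substituted carbon at substituted nitrogen path, -0.19 e. At the bare end of the chain, the charge on N8 at the transition state of the substituted carbon at terminal nitrogen path, -0.18 e, is more negative than that at the transition state of the substituted carbon at substituted nitrogen path, -0.14 e. For the alkyne carbons we take C7 and then C3 in each pair. One pair is a charge of -0.19 e on C7 at the transition state of the substituted carbon at terminal nitrogen path and a charge of -0.05 e on C3. The other pair is a charge of -0.22 e on C7 at the transition state of the substituted carbon at substituted nitrogen path and a charge of -0.03 e on C3.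

What about the far end of each path, the two products? The reaction energy in electronic energy between the separate, relaxed molecules of the two sides at ωB97M-V/def2-TZVP//B3LYP-D3(BJ)/def2-SVP in the gas phase on the substituted carbon at terminal nitrogen path, -74.4 kcal/mol, and that on the substituted carbon at substituted nitrogen path, -74.6 kcal/mol, are about the same.

One more pair of barriers belongs on the board. The barrier in electronic energy above the separated molecules at B3LYP-D3(BJ)/def2-SVP in the gas phase on the substituted carbon at terminal nitrogen path, 11.8 kcal/mol, and that on the substituted carbon at substituted nitrogen path, 12.5 kcal/mol, are about the same.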